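Let us start with what the drawing shows. The reactant is `C=[C:2]1[N:4](N)[C:5](N)=[N:7][N:8]1C`, a ring of five atoms: C2, N4, C5, N7 and N8. C2 carries a methylene group outside the ring. N4 carries an amino group, C5 carries another amino group and is drawn with a double bond to N7, and N8 carries a methyl group. Two ring bonds change as drawn: N4-C5 breaks and N8-C2 breaks. That cuts the ring into a piece of three ring atoms, `C/[N:8]=[N:7]/[C-:5]=[NH2+]`, and a piece of two ring atoms, `C=[C:2]=[N:4]N`. In the second piece N4-C2 rises to a double bond, so C2 ends up with a double bond on either side. In the first piece N8-N7 rises to a double bond, C5-N7 drops to a single bond, the bond from C5 to its amino nitrogen rises to a double bond, and C5 is drawn with a negative formal charge beside a positively charged nitrogen.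

What would one say from the structures alone? The forecaster reasoned that both breaks belong to one ring opening through a single transition state, so that the path would run in one stage. It reasoned that stretching N4-C5 should be cheaply paid for, since C5 could spread the developing charge over its amino group and over the N7 and N8 unit. The forecaster thought that N8-C2 would be the demanding one, because C2 would have to become the central carbon of a cumulated system. So N4-C5 was expected to change before N8-C2. The forecaster judged both products to be high in energy and therefore expected a late transition state. For the barrier it guessed a value that we will hold against the calculation below.

Now we walk along the path, and we need two conventions. On energies: the level is B3LYP-D3(BJ)/def2-SVP in the gas phase and the energies are given in electronic energy, unless something else is named; a barrier is counted from the minimum at the reactant end of the path. On bonds: by bond order is meant the Wiberg bond order in the IAO basis.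

We look at the two ring bonds near the start of the stretch: at 25% of the stretch of the path in which the bonds change the electronic energy at B3LYP-D3(BJ)/def2-SVP in the gas phase is 28.2 kcal/mol above the minimum at the reactant end of the path, with N4-C5 at 1.47 Å (bond order 0.97), N8-C2 at 1.41 Å (1.07).

Next we ask where the top of the path lies. The calculation gives the transition state comes at 75% of the stretch of the path in which the bonds change. On the position: the blind forecast that the transition state would be late holds: judged by how far the bond changes have come, the transition state is late.

How high is that top? The calculation gives a barrier of 83.8 kcal/mol in electronic energy above the minimum at the reactant end of the path at B3LYP-D3(BJ)/def2-SVP in the gas phase. With the second functional on the same geometries we get a barrier of 90.7 kcal/mol in electronic energy above the minimum at the reactant end of the path at ωB97M-V/def2-TZVP//B3LYP-D3(BJ)/def2-SVP in the gas phase. On the height: the blind forecast of 39.0 kcal/mol for the barrier in electronic energy above the minimum at the reactant end of the path at B3LYP-D3(BJ)/def2-SVP in the gas phase came out 44.8 kcal/mol too low.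

What do the two breaking bonds do relative to one another? For the one bond, N4-C5 is half changed at 58% of the stretch of the path in which the bonds change. For the other, N8-C2 is half changed at 62% of that stretch. At the top itself, N4-C5 and N8-C2 are about equally far along at the transition state. On the sequence: the blind forecast that N4-C5 would change before N8-C2 along the path stays open: the calculation does not settle it.

On the shape of the path: the forecast that the path would run in one stage does not hold: the path runs in two stages through a single transition state, with no minimum between them.

Finally we look at the same two contacts at the product end of the stretch, where the two fragments are parting: at 99% of the stretch of the path in which the bonds change the electronic energy at B3LYP-D3(BJ)/def2-SVP in the gas phase is 78.8 kcal/mol above the minimum at the reactant end of the path, with N4-C5 at 2.56 Å (bond order 0.06), N8-C2 at 2.52 Å (0.06).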